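Question: which bonds change in this step, and what margin does its barrier call for on a further step of its kind? As drawn, the reactant `C/[N:1]=[C:7](\O)[CH2:5][N:2]=O` is an imidic acid: N1 carries a methyl group and a double bond to C7, C7 carries a hydroxyl group, and the neighbouring methylene carbon C5 carries the nitroso group through N2, whose oxygen is doubly bonded to it. The product is `C[N:1]([N:2]=O)[C:7](O)=[CH2:5]`. Sorted by what happens to the bonds, this step stands with steps that start from one molecule, from a public data set, recomputed at one level, in which likewise a nitrogen-nitrogen bond forms, a carbon-nitrogen bond breaks, a carbon-carbon single bond becomes a double bond and a carbon-nitrogen double bond becomes a single bond. The class takes in which changing bonds share an atom and leaves out all else in a structure; in size the members go up to 9 non-hydrogen atoms. Reactant and product are isomers. In the reactant, N2 and N1 are linked through C5 and C7 alone. The N2-N1 bond forms and the C5-N2 bond breaks, which transfers the nitroso group from carbon to nitrogen. In the same step, C5-C7 rises to a double bond and C7-N1 drops to a single bond. At the saddle point, N1, C7, C5 and N2 form a ring of four atoms. The product is new in two places: N1 now bears the nitroso group, making a nitrosamine, and C5, now a methylene end, is doubly bonded to C7, which with its hydroxyl group forms an enol. The two barriers are taken from the minimum at the reactant end of the path; one level serves throughout, B3LYP-D3(BJ)/def2-SVP in the gas phase, for geometries and harmonic frequencies too; in this class one molecule passes through the saddle point. No vibration is ever at rest; what all of them keep at absolute zero is the zero-point energy, and its change enters the barrier. In electronic energy the barrier is 28.3 kcal/mol, with zero-point energy 27.1 kcal/mol: this step's correction comes to -1.2 kcal/mol. Over 56 counted steps of the class: a median correction of -2.1 kcal/mol, -2.8 kcal/mol to -1.5 kcal/mol for four in five; this step's correction lies over that range. Taking 2.1 kcal/mol off the electronic barrier of each of these steps gave the one with zero-point energy to within 0.7 kcal/mol in at least four cases in five: the margin to keep. Here: 26.2 kcal/mol with the median correction, 27.1 kcal/mol by the calculation: 0.9 kcal/mol apart, outside the margin. On the same geometries the more reliable ωB97M-V/def2-TZVP gives this step an electronic barrier of 37.4 kcal/mol.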